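`CC(C)C/[CH:4]=[CH:5]\[CH2:1][N:3]=[N+:9]=[N-:7]`

N7-C4 has to be made and N3-C1 has to be broken in the step `CC(C)C/[CH:4]=[CH:5]\[CH2:1][N:3]=[N+:9]=[N-:7]>>CC(C)C[C@@H:4]([CH:5]=[CH2:1])[N:7]=[N+:9]=[N-:3]`. As drawn, from left to right, this step is a [3,3]-sigmatropic shift of an allylic azide (Winstein rearrangement).

The three nitrogens form a chain, N3, N9, N7, with N9 in the middle. On the left, N3 is the nitrogen attached to C1, and N7 stands at the free terminus of the chain. C1 is a methylene carbon joined to C5, C5 is joined to C4 by a double bond, and C4 carries the isobutyl group. On the right, C4 holds the azide group through N7, and N3 stands at the free terminus. C4 now bears one hydrogen, the isobutyl group, N7 and C5, and it is drawn as a stereocentre with a defined configuration. C1 has become the methylene end of a vinyl group: C1-C5 rises to a double bond and C5-C4 drops to a single bond. N9 carries the formal positive charge on both sides, while the formal negative charge sits on N7 on the left and on N3 on the right. Both sides hold the same atoms, and the carbon chain C1, C5, C4 stays connected throughout.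

For the energies, unless the sentence names something else, read every energy as electronic energy at B3LYP-D3(BJ)/def2-SVP in the gas phase and every barrier as measured from the minimum at the reactant end of the path. For the bonds, bond orders are Wiberg bond orders in the IAO basis. In the calculation, the path runs in one stage. Starting from the reactant end, the atoms to watch are N7 with C4 and N3 with C1: once 3% of the stretch of the path in which the bonds change lies behind, the electronic energy at B3LYP-D3(BJ)/def2-SVP in the gas phase has come to 9.9 kcal/mol above the minimum at the reactant end of the path; N7-C4 measures 2.62 Å (bond order 0.04), N3-C1 measures 1.55 Å (0.87).

Where does the transition state lie? In the calculation, the transition state lies at 49% of the stretch of the path in which the bonds change. What separates N7 from C4 and N3 from C1 at that structure? Once 49% of the stretch of the path in which the bonds change lies behind, the electronic energy at B3LYP-D3(BJ)/def2-SVP in the gas phase has come to 24.6 kcal/mol above the minimum at the reactant end of the path; N7-C4 measures 2.13 Å (bond order 0.34), N3-C1 measures 2.12 Å (0.35). How far along is this structure by bond order? The two forming and breaking bonds have made 50% of their change in bond order at the transition state, on average: by that measure (under 40% early, over 60% late) it is central; where it lies on the way, in per cent of the stretch, is another measure. How high is the saddle point? The calculation gives a barrier of 24.6 kcal/mol above the minimum at the reactant end of the path, in electronic energy at B3LYP-D3(BJ)/def2-SVP in the gas phase, and beside it stands a barrier of 27.0 kcal/mol above the minimum at the reactant end of the path, in electronic energy at ωB97M-V/def2-TZVP//B3LYP-D3(BJ)/def2-SVP in the gas phase.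

Now to the other side of the transition state, with N7 and C4, N3 and C1 still in view. Once 99% of the stretch of the path in which the bonds change lies behind, the electronic energy at B3LYP-D3(BJ)/def2-SVP in the gas phase has come to 9.5 kcal/mol above the minimum at the reactant end of the path; N7-C4 measures 1.55 Å (bond order 0.85), N3-C1 measures 2.69 Å (0.04). The point at 99% of that stretch is not the path's end: its energy stands 6.6 kcal/mol above the minimum at the product end of the path. The step carries a reaction energy of 2.9 kcal/mol between the minima at the two ends of the path, in electronic energy at B3LYP-D3(BJ)/def2-SVP in the gas phase.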